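Which groups sit at the reacting atoms? In the pyrone `O=c1o[cH:1][cH:6][cH:4][c:2]1C(F)(F)F`, C2 bears the trifluoromethyl group and is bonded to the ring carbonyl carbon, while C1 bears one hydrogen and is bonded to the ring oxygen. C6 and C4 stand between these two ring carbons, each with one hydrogen. In the alkyne `c1coc([C:8]#[CH:9])c1`, C8 bears a furan ring, attached through the furan carbon next to its oxygen, and C9 bears one hydrogen.

The reaction as drawn is `O=c1o[cH:1][cH:6][cH:4][c:2]1C(F)(F)F.c1coc([C:8]#[CH:9])c1>>O=C1O[C@H:1]2[CH:6]=[CH:4][C@:2]1(C(F)(F)F)[C:8](c1ccco1)=[CH:9]2`.

The step drawn here, read from left to right, is a Diels-Alder reaction of a 2-pyrone with an alkyne.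

Which atoms of the pyrone ring take part? The chain C1, C6, C4, C2 does, with C1 and C2 as its ends. The carbonyl carbon and the ring oxygen complete the ring between C2 and C1, and they keep their bonds. The alkyne takes part through C8 and C9.

Which bonds form? Two do. C2-C8 forms between the carbon with the trifluoromethyl group and the carbon with the furan ring. C1-C9 forms between the carbon on the ring oxygen and the terminal alkyne carbon.

Which bonds change their order? In the pyrone ring, C2-C4 drops to a single bond, C6-C1 drops to a single bond, and C4-C6 rises to a double bond. In the alkyne, C8-C9 drops to a double bond. No bond breaks.

What is new in the product? A six-membered carbocycle runs through C1, C6, C4, C2, C8 and C9. C1 and C2 are now bridgeheads joined by three bridges: the double bond between C4 and C6, the double bond between C8 and C9, and the ester link. C1 bears hydrogen and the ester oxygen; C2 bears the trifluoromethyl group and the carbonyl carbon.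

Counted from the separated molecules; in this class two molecules meet at the saddle point; all at B3LYP-D3(BJ)/def2-SVP in the gas phase, the geometries and harmonic frequencies too.

Zero-point energy is what a molecule's vibrations keep at absolute zero; a barrier takes in its change from starting point to saddle point.

A correction of +0.5 kcal/mol leads from 12.9 kcal/mol in electronic energy to 13.4 kcal/mol with zero-point energy.

157 reactions counted for the class: a median correction of +0.7 kcal/mol, four in five between +0.5 kcal/mol and +1.0 kcal/mol.

A margin of 0.3 kcal/mol around the electronic barrier plus 0.7 kcal/mol took in at least four in five of these reactions: keep it for a further reaction.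

Here: 13.6 kcal/mol by the sum, 13.4 kcal/mol by the calculation: 0.2 kcal/mol apart, inside the margin. This step's electronic barrier is better taken from ωB97M-V/def2-TZVP, which on the same geometries gives 22.8 kcal/mol.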